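I start with the ring in which the bonds change. At the saddle point the reacting atoms form a ring of six atoms. I write the step out to keep the labels straight: `C[c:3]1[n:4][cH:10][c:6](=[O:8])[nH:9][cH:1]1>>C[C:3]1=[N:4][CH:10]2[C:6](=[O:8])[CH:1]1[NH:9]2`.

The reactant is `C[c:3]1[cH:1][nH:9][c:6](=[O:8])[cH:10][n:4]1`. Its ring nitrogen N9 carries a hydrogen and is bonded to the carbonyl carbon C6. C6 also holds O8 and is bonded to C10. C10 is bonded to N4. C3 bears the methyl group and stands between N4 and C1.

Now the product, `C[C:3]1=[N:4][CH:10]2[NH:9][CH:1]1[C:6]2=[O:8]`. N9-C6 breaks. N9-C10 forms. C6-C1 forms. That makes two new bonds and one broken bond. N9 keeps its hydrogen and now bridges C1 and C10. C6 keeps O8 and also bridges C1 and C10. The product is bicyclic as drawn.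

I fix the convention before any energy. In what I write next, unless something else is named, an energy here is an electronic energy at B3LYP-D3(BJ)/def2-SVP in the gas phase, and a barrier is counted from the minimum at the reactant end of the path. The saddle point and both minima were optimised at B3LYP-D3(BJ)/def2-SVP. Every other level is a single point on those structures.

My questions are these. How high is the barrier at the level of the geometries? What do the other levels give for the same saddle point? By how much does each shift the number?

I take the barriers in one go: with the saddle point and the minima on both sides kept as optimised at B3LYP-D3(BJ)/def2-SVP, the barrier in electronic energy above the minimum at the reactant end of the path in the gas phase comes to 90.3 kcal/mol at B3LYP-D3(BJ)/def2-SVP, 89.8 kcal/mol at B3LYP/def2-SVP and 84.6 kcal/mol at ωB97M-V/def2-TZVP.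

Next the reaction energies. At the level of the geometries the calculation gives a 59.7 kcal/mol reaction energy in electronic energy between the minima at the two ends of the path at B3LYP-D3(BJ)/def2-SVP in the gas phase. Leaving out the dispersion term, I get a 59.4 kcal/mol reaction energy in electronic energy between the minima at the two ends of the path at B3LYP/def2-SVP//B3LYP-D3(BJ)/def2-SVP in the gas phase. The third level yields a 48.5 kcal/mol reaction energy in electronic energy between the minima at the two ends of the path at ωB97M-V/def2-TZVP//B3LYP-D3(BJ)/def2-SVP in the gas phase.

Now the shifts in the barrier, in the same order. For the dispersion term, at B3LYP-D3(BJ)/def2-SVP, in electronic energy, the D3(BJ) dispersion term moves the barrier, counted from the minimum at the reactant end of the path, by 0.5 kcal/mol, which counts as about the same. Then the third level: in electronic energy in the gas phase, the change from B3LYP-D3(BJ)/def2-SVP to ωB97M-V/def2-TZVP//B3LYP-D3(BJ)/def2-SVP lowers the barrier, counted from the minimum at the reactant end of the path, by 5.7 kcal/mol.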